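The frontier orbital energies of two molecules open this case, and partner A is `CC(=O)[C:3]#[N+:1][S-:4]`, which bears N1, C3 and S4, and partner B is `[O:5]=[C:8]1CCC1`, which bears O5 and C8. For all that follows, unless something else is named, an energy here is an electronic energy at ωB97X-D/def2-TZVP on geometries from B3LYP-D3(BJ)/def2-SVP in the gas phase, and a barrier is counted from the separated molecules. Partner A brings the HOMO of partner A at -6.5 eV at B3LYP-D3(BJ)/def2-SVP and the LUMO of partner A at -2.7 eV at B3LYP-D3(BJ)/def2-SVP. Partner B brings the HOMO of partner B at -6.8 eV at B3LYP-D3(BJ)/def2-SVP and the LUMO of partner B at -0.8 eV at B3LYP-D3(BJ)/def2-SVP. Pairing the filled orbital of each partner with the empty orbital of the other, the gap from the HOMO of partner B to the LUMO of partner A at B3LYP-D3(BJ)/def2-SVP, 4.0 eV, is smaller than the gap from the HOMO of partner A to the LUMO of partner B at B3LYP-D3(BJ)/def2-SVP, 5.8 eV.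

The step as drawn is `CC(=O)[C:3]#[N+:1][S-:4].C1C[C:8](=[O:5])C1>>CC(=O)[C:3]1=[N:1][S:4][O:5][C:8]12CCC2`. As drawn, from left to right, this step is a 1,3-dipolar cycloaddition of a nitrile sulfide to a carbonyl group. This way round is computed here as a rival to the other one; whether partners of these two kinds take it in an experiment is not said here.

In partner A, an acetyl group stands on C3, C3 is bonded to N1, and S4 is the terminal atom on N1. The drawing puts the formal positive charge on N1 and the formal negative charge on S4. Partner B is a ketone with a four-membered ring. Its carbonyl carbon is C8, and its carbonyl oxygen is O5. The product holds a new five-membered ring, joined to the four-membered ring through one shared spiro carbon. Two bonds form, C3-C8 and S4-O5. C8-O5 drops to a single bond, and C3-N1 is drawn as a double bond in the product. Which partner gives up electrons? Which of the two new bonds has come further at the saddle point, and where does that point lie between the two ends?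

The optimised transition state has a single imaginary frequency of 409i cm-1 and 1.96 Å for C3-C8 and 2.53 Å for S4-O5 at the transition state. In the product, the same two bonds stand at a C3-C8 distance of 1.52 Å at the product end of the path and an S4-O5 distance of 1.71 Å. For the analysis of bonding, the charges are IAO charges and the bond orders are of Wiberg's kind, in the IAO basis, at B3LYP-D3(BJ)/def2-SVP. Partner A has given up 0.14 e of charge at the transition state. Turning to the two new bonds, the bond order of C3-C8 at the transition state, 0.43, is larger than that of S4-O5, 0.23, and at the transition state, C3-C8 is further along than S4-O5. In terms of progress, C3-C8 has made 44% of its change in bond order at the transition state, and S4-O5 has made 27% of its change in bond order. This is an early transition state, and along the path the bonds change in one stage.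

How high is the climb to this point? The calculation places it at a 22.0 kcal/mol barrier in electronic energy above the separated molecules at ωB97X-D/def2-TZVP//B3LYP-D3(BJ)/def2-SVP in the gas phase. What does it cost to bend each partner into shape? The electronic distortion energy of partner A at B3LYP-D3(BJ)/def2-SVP in the gas phase, 19.5 kcal/mol, is larger than that of partner B, 13.7 kcal/mol. The balance of the climb at that level runs as follows: the 19.5 kcal/mol of electronic energy to distort partner A, the 13.7 kcal/mol of electronic energy to distort partner B and the electronic interaction energy of -19.2 kcal/mol between them add up to the barrier of 14.0 kcal/mol in electronic energy above the separated molecules at B3LYP-D3(BJ)/def2-SVP in the gas phase. Where does the step end? Its end point is given by a reaction energy in electronic energy between the separate, relaxed molecules of the two sides at ωB97X-D/def2-TZVP//B3LYP-D3(BJ)/def2-SVP in the gas phase that comes to -24.0 kcal/mol.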